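Notes to self on one pair, structures up front: `Fc1cc(F)cc([C@@H:2]([CH:8]=[CH2:5])[S:6][C:3]#[N:4])c1>>Fc1cc(F)cc(/[CH:2]=[CH:8]/[CH2:5][N:4]=[C:3]=[S:6])c1` and `C1CCC([C@@H:2]([CH:8]=[CH2:5])[S:6][C:3]#[N:4])C1>>C1CCC(/[CH:2]=[CH:8]/[CH2:5][N:4]=[C:3]=[S:6])C1`.

Read from left to right, both reactions drawn here are of one class: each is a [3,3]-sigmatropic rearrangement of an allylic cyanate or thiocyanate to an isocyanate or isothiocyanate.

Both reactions share the same reacting atoms. C2 is a stereocentre carrying S6, and S6 carries the cyano group, C3 and N4. C2 also holds C8, which is double-bonded to the terminal methylene carbon C5. In both, N4-C5 forms and S6-C2 breaks in the same step, and the reacting atoms C2, C8, C5, N4, C3 and S6 form a ring of six atoms at the transition state. C3-S6 rises to a double bond. C2-C8 rises to a double bond. C8-C5 drops to a single bond. N4-C3 is triple in the reactant and double in the product.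

The one group that is changed sits directly on C2, an atom that loses a bond. In the 3,5-difluorophenyl member it is a benzene ring with two fluorines, both meta to C2. In the cyclopentyl member it is a saturated five-membered carbon ring. Each product is an isothiocyanate: C5 is now a methylene on N4, and the group stays on C2, an alkene carbon of a trans double bond.

A gap is called only where it is larger than 1.0 kcal/mol; each structure is the one optimised in the gas phase, with the solvent model added by a single-point calculation; either member's barrier starts from the reactant at its lowest located minimum; electronic energy and the level B3LYP-D3(BJ)/def2-SVP apply to every barrier here.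

The barriers in the gas phase are 12.4 kcal/mol for the 3,5-difluorophenyl member and 16.3 kcal/mol for the cyclopentyl member: the two lie 3.9 kcal/mol apart, and the 3,5-difluorophenyl member has the lower barrier.

In a conductor-like polarizable continuum model of toluene one finds a barrier of 12.0 kcal/mol for the 3,5-difluorophenyl member and of 15.8 kcal/mol for the cyclopentyl member: the 3,5-difluorophenyl member has the lower barrier, by 3.8 kcal/mol.

Set against the gas phase, the conductor-like model of toluene moves the 3,5-difluorophenyl member's barrier by -0.4 kcal/mol and the cyclopentyl member's by -0.5 kcal/mol; the gap between the two, counted as the cyclopentyl member's barrier less the 3,5-difluorophenyl member's, changes from +3.9 kcal/mol to +3.8 kcal/mol, by 0.1 kcal/mol.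

With 212 pairs of 155 reactions of this class counted, by size, the median move is 0.6 kcal/mol for a barrier and 0.4 kcal/mol for a gap, and eight gaps of ten move by 1.0 kcal/mol or less; of the 144 pairs whose gap is called in the gas phase, the order in the conductor-like model of toluene is the same in 140, the reverse in none and too close to call in 4; this pair is among those counted.

If a further pair of this class is in question, the estimate of the gap in the conductor-like model of toluene is the gap in the gas phase, to within 1.0 kcal/mol in eight cases of ten; a barrier by itself moves by 0.6 kcal/mol in the median, more than a gap (0.4 kcal/mol) but less than twice as far; the 1.0 kcal/mol comes from the spread of the gaps' moves and says nothing of the error of the continuum model.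

With 0.1 kcal/mol, the move of this pair's gap lies within the allowance of 1.0 kcal/mol; the 3,5-difluorophenyl member has the lower barrier in the gas phase and in the conductor-like model of toluene alike: the order holds.

How often such an estimate holds was counted on some computed cases of the class; for further cases it may hold less often.

The gas-phase barriers are better taken from ωB97M-V/def2-TZVP, which on the same geometries gives 22.8 kcal/mol for the 3,5-difluorophenyl member and 24.8 kcal/mol for the cyclopentyl member.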